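`C/[CH:2]=[CH:8]/[CH:9]=[CH2:7].O=C(C(F)(F)F)[CH:3]=[CH2:1]`

What does exchanging the methyl group on C2 of the diene `[CH2:7]=[CH:9]/[CH:8]=[CH:2]/C` for a nitro group, giving `C=C/C=C/[N+](=O)[O-]`, do to its ring closure with the ketone `[CH2:1]=[CH:3]C(=O)C(F)(F)F`?

Two bonds have to form, C7-C1 and C2-C3. C9-C8 rises to a double bond, and C7-C9, C8-C2 and C1-C3 each drop to a single bond. The six carbons C7, C9, C8, C2, C3 and C1 end up in one ring. The exchanged group stands on C2, an atom that gains a bond. Its partner in that new bond, C3, carries the ketone group with its trifluoromethyl end, and the other terminus of the diene, C7, is a methylene end in both members.

The first open question is how high the barrier is in each member. The bond orders are of Wiberg's kind, in the IAO basis and the charges are IAO charges, at B3LYP-D3(BJ)/def2-SVP. Which of the two new bonds has come further at the transition state, how evenly do they change, and what charge sits on C3 at that point?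

Start with the barrier. The level is ωB97M-V/def2-TZVP//B3LYP-D3(BJ)/def2-SVP in the gas phase and the energies are given in electronic energy, unless something else is named; a barrier is counted from the separated molecules. In the calculation, going from the methyl member to the nitro member raises the barrier in electronic energy above the separated molecules at ωB97M-V/def2-TZVP//B3LYP-D3(BJ)/def2-SVP in the gas phase by 3.6 kcal/mol, from 10.8 kcal/mol to 14.4 kcal/mol.

Now the two transition states. The transition state is early in both members. C2-C3 is the new bond at the atom that carries the exchanged group, and the question is how it stands beside C7-C1. At the transition state of the methyl member, C2-C3 is less advanced than C7-C1, and at the transition state of the nitro member, C7-C1 is further along than C2-C3. How evenly do the two bonds change? The synchronicity at the transition state of the nitro member, 0.52, is larger than that at the transition state of the methyl member, 0.42. Beside that, the two members are about the same in the mean share of their change in bond order that the two forming bonds have made, the charge on C2 and the charge on C1, all at the transition state.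

Where does the step end? For the whole step, the reaction energy in electronic energy between the separate, relaxed molecules of the two sides at ωB97M-V/def2-TZVP//B3LYP-D3(BJ)/def2-SVP in the gas phase for the methyl member, -43.4 kcal/mol, is higher than that for the nitro member, -45.8 kcal/mol.

That leaves C3, the atom at the other end of C2-C3, which carries the ketone group. At the saddle point, the charge on C3 at the transition state of the methyl member, -0.23 e, is more negative than that at the transition state of the nitro member, -0.19 e. Does the charge on C3 go along with the barrier in this pair?

In this pair the lower barrier in electronic energy above the separated molecules at ωB97M-V/def2-TZVP//B3LYP-D3(BJ)/def2-SVP in the gas phase goes with the more negative charge on C3 at the transition state.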